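`CC[C:8](/[CH:5]=[N:3]/c1ccc(C#N)cc1)=[N+:7]=[N-:2]`

Before any energy, what does the drawing itself settle? C8 carries an ethyl group and, through a double bond, the diazo unit of N7 and N2. Next to it stands C5, which holds one hydrogen and a double bond to N3, and N3 carries a benzene ring with a cyano group para to that nitrogen. The step as drawn is `CC[C:8](/[CH:5]=[N:3]/c1ccc(C#N)cc1)=[N+:7]=[N-:2]>>CC[c:8]1[cH:5][n:3](-c2ccc(C#N)cc2)[n:2][n:7]1`. The step drawn here, read from left to right, is a ring closure of an alpha-diazoimine to a 1,2,3-triazole.

What has to change? N3-N2 forms, and this new bond closes a five-membered ring of C8, C5, N3, N2 and N7. In the drawn ring, C5-C8 gains double-bond character, and N3-C5 and N7-C8 each drop to a single bond. The ethyl group stays on C8, and the benzene ring stays on N3.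

The drawing gives no height for any of this. The saddle point and the minima on both sides were optimised at B3LYP-D3(BJ)/def2-SVP, and each other level named here is a single point on those geometries. So what must be known? How high is the barrier at the level of the geometry? What number appears when the dispersion term is taken away, and what number when the basis set is exchanged?

What follows is electronic energy at B3LYP-D3(BJ)/def2-SVP in the gas phase, with each barrier counted from the minimum at the reactant end of the path, wherever nothing else is named. The climb to the saddle point is a barrier that comes to 7.2 kcal/mol in electronic energy above the minimum at the reactant end of the path at B3LYP-D3(BJ)/def2-SVP in the gas phase. The first single point on these geometries brings a barrier that comes to 7.7 kcal/mol in electronic energy above the minimum at the reactant end of the path at B3LYP/def2-SVP//B3LYP-D3(BJ)/def2-SVP in the gas phase. The second single point, with the exchanged basis set, brings a barrier that comes to 6.9 kcal/mol in electronic energy above the minimum at the reactant end of the path at B3LYP-D3(BJ)/6-31G(d)//B3LYP-D3(BJ)/def2-SVP in the gas phase.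

And the two ends of the path, what separates them? The calculation assigns the pair of minima a -18.6 kcal/mol reaction energy in electronic energy between the minima at the two ends of the path at B3LYP-D3(BJ)/def2-SVP in the gas phase. The first single point assigns them a -17.8 kcal/mol reaction energy in electronic energy between the minima at the two ends of the path at B3LYP/def2-SVP//B3LYP-D3(BJ)/def2-SVP in the gas phase. The second assigns them a -19.1 kcal/mol reaction energy in electronic energy between the minima at the two ends of the path at B3LYP-D3(BJ)/6-31G(d)//B3LYP-D3(BJ)/def2-SVP in the gas phase.

How far apart, then, do these levels stand on the barrier? In electronic energy in the gas phase, the change from B3LYP-D3(BJ)/def2-SVP to B3LYP/def2-SVP//B3LYP-D3(BJ)/def2-SVP moves the barrier, counted from the minimum at the reactant end of the path, by 0.5 kcal/mol: the two values count as about the same. For the second single point, in electronic energy in the gas phase, the change from B3LYP-D3(BJ)/def2-SVP to B3LYP-D3(BJ)/6-31G(d)//B3LYP-D3(BJ)/def2-SVP moves the barrier, counted from the minimum at the reactant end of the path, by 0.3 kcal/mol: the two values count as about the same.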